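`C[C:5]#[N+:4][S-:7].[CH:1]#[CH:9]>>C[c:5]1[n:4][s:7][cH:9][cH:1]1`

`[CH:5]#[N+:4][S-:7].[CH:1]#[CH:9]>>[cH:5]1[n:4][s:7][cH:9][cH:1]1`

One class holds both reactions shown: taken from left to right as drawn, either one is a 1,3-dipolar cycloaddition of a nitrile sulfide to an alkyne.

The methyl member and the hydrogen member share one left-hand partner, the alkyne with carbons C1 and C9, and one reacting chain in the nitrile sulfide, C5, N4 and S7. On the left-hand side of each reaction stand two separate molecules; on the right-hand side stands one molecule, a five-membered ring of C5, N4, S7, C9 and C1. The right-hand side has two bonds that the left-hand side has not: C5-C1 forms and S7-C9 forms, and these two close the ring. No bond between labelled atoms is gone: C5-N4 and C1-C9, drawn triple on the left-hand side, are ring bonds on the right-hand side. The one group changed stands on C5, itself an atom whose bonds change, on both sides: a methyl group in the methyl member, a hydrogen in the hydrogen member.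

For both members the reaction energy is taken between the separate, relaxed molecules of the two sides, right-hand side less left-hand side; structures are not part of the comparison: reactants and products are those optimised at B3LYP-D3(BJ)/def2-SVP for both levels; a difference of 1.0 kcal/mol or less is too close to call; above that, the lower reaction energy is the more negative or less positive one; the reaction energies compared are electronic ones, for the gas phase. The reaction energies at B3LYP-D3(BJ)/def2-SVP are -82.5 kcal/mol (the methyl member) and -86.9 kcal/mol (the hydrogen member); the two differ by 4.4 kcal/mol, with the hydrogen member the lower. For the reaction energy at ωB97M-V/def2-TZVP the calculation returns -87.1 kcal/mol for the methyl member and -91.6 kcal/mol for the hydrogen member; the two differ by 4.5 kcal/mol, with the hydrogen member the lower. The difference, the hydrogen member's reaction energy less the methyl member's, is what a formal exchange would cost or give: the hydrogen member's reaction forwards together with the methyl member's backwards. The shifts from B3LYP-D3(BJ)/def2-SVP to ωB97M-V/def2-TZVP are -4.6 kcal/mol (the methyl member) and -4.7 kcal/mol (the hydrogen member); the difference was -4.4 kcal/mol and becomes -4.5 kcal/mol: a change of 0.1 kcal/mol. Within the class (434 counted pairs from 325 reactions), signs aside, the median is 6.5 kcal/mol for a reaction energy's shift and 0.5 kcal/mol for a difference's change, and 1.1 kcal/mol bounds the change in eight pairs out of ten; 229 pairs can be ranked at B3LYP-D3(BJ)/def2-SVP, and at ωB97M-V/def2-TZVP the ranking is unchanged in 199, reversed in 6 and lost, as too close, in 24; this pair is one of the pairs counted for the class. For a pair of the class that was not counted, the difference at B3LYP-D3(BJ)/def2-SVP is kept as the estimate at ωB97M-V/def2-TZVP, with 1.1 kcal/mol either way covering eight cases out of ten; in 199 of the 229 ranked pairs the lower member stays the same; one reaction energy alone shifts by 6.5 kcal/mol in the median, at least double the 0.5 kcal/mol of a difference; whether either level is right in itself, these counts do not say. The rule, applied to this pair, misses by 0.1 kcal/mol, within the 1.1 kcal/mol allowed; and the hydrogen member keeps the lower reaction energy from B3LYP-D3(BJ)/def2-SVP to ωB97M-V/def2-TZVP.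

How often such an estimate holds was counted on some computed cases of the class; for further cases it may hold less often.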